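`CO[C:5](=[CH2:3])[O:7][CH2:1][C:4]#[C:8]C1CCCC1>>CO[C:5]([CH2:3][C:8](C1CCCC1)=[C:4]=[CH2:1])=[O:7]`

`CO[C:5](=[CH2:3])[O:7][CH2:1][C:4]#[C:8]c1cccc(C#N)c1>>CO[C:5]([CH2:3][C:8](c1cccc(C#N)c1)=[C:4]=[CH2:1])=[O:7]`

The two reactions drawn here belong to one class: read from left to right, each is a propargyl Claisen-type [3,3]-sigmatropic rearrangement to an allene.

Same in both, the cyclopentyl member and the 3-cyanophenyl member: C5 carries a methoxy group and O7, and it has a double bond to the methylene end C3. O7 is bonded to the methylene C1, and C1 is bonded to C4 of the alkyne C4-C8. The bond changes are shared by the two reactions: C3-C8 forms and O7-C1 breaks. C5-O7 rises to a double bond, and C3-C5 drops to a single bond. C1-C4 rises to a double bond, and C4-C8 goes from triple to double. At the transition state the reacting atoms C3, C5, O7, C1, C4 and C8 form a ring of six atoms.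

The one group that changes sits on C8, an alkyne carbon and an atom that gains a bond in this step. In the cyclopentyl member that group is a saturated five-membered carbon ring, joined to C8 through one ring carbon. In the 3-cyanophenyl member it is a benzene ring, also joined to C8 through one ring carbon, with a cyano group meta to that carbon.

Products: each is a methyl ester with C5 as its carbonyl carbon. C3 is now a methylene linking C5 to C8, and C8, C4 and C1 make up an allene with C1 as its methylene end. C8 still carries the cyclopentyl or 3-cyanophenyl group.

The kind of energy and the level stay the same throughout: electronic energy, at B3LYP-D3(BJ)/def2-SVP; both media use one set of geometries, optimised in the gas phase; a gap is called only where it is larger than 1.0 kcal/mol; for either member a barrier is the height above the reactant at its lowest located minimum. The barriers in the gas phase are 22.0 kcal/mol for the cyclopentyl member and 20.6 kcal/mol for the 3-cyanophenyl member, a gap of 1.4 kcal/mol with the 3-cyanophenyl member as the lower. For the cyclopentyl member the barrier in a conductor-like polarizable continuum model of toluene is 22.1 kcal/mol, for the 3-cyanophenyl member it is 20.7 kcal/mol, a gap of 1.4 kcal/mol with the 3-cyanophenyl member as the lower. The cyclopentyl member's barrier moves by +0.1 kcal/mol from the gas phase to the conductor-like model of toluene, the 3-cyanophenyl member's by +0.1 kcal/mol; the gap, the 3-cyanophenyl member's barrier less the cyclopentyl member's, stays at -1.4 kcal/mol: unchanged to the tenth. For the 100 pairs counted in this class, which 73 reactions make up, a gap moves by 0.2 kcal/mol in the median where a barrier moves by 0.2 kcal/mol (sizes alone), and by 0.4 kcal/mol or less in eight pairs of ten; 77 of the pairs have a gap that is called in the gas phase: in the conductor-like model of toluene the order is kept in 77 of these, turned round in none and too close to call in none; this pair is one of those counted. With a further pair of the class in view, the gap in the gas phase stands for the gap in the conductor-like model of toluene, give or take 0.4 kcal/mol in eight cases of ten; a barrier by itself moves by 0.2 kcal/mol in the median, no further than a gap (0.2 kcal/mol); these numbers leave aside how near the continuum model comes to the truth. Here the gap moves by 0.0 kcal/mol, which is within the allowance of 0.4 kcal/mol; the pair's order holds: the 3-cyanophenyl member has the lower barrier in the gas phase and in the conductor-like model of toluene.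

How often such an estimate holds was counted on some computed cases of the class; for further cases it may hold less often.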